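`O=[C:3]1[CH2:5]/[C:2](=C/Cc2ccccc2)[O:7]1`

Start with the four-membered ring as drawn. C3 is the ring carbonyl carbon, bonded to O7 and to the methylene C5. C2 is bonded to C5 and O7 and carries an exocyclic double bond, and the far carbon of that double bond bears a benzyl group. The drawn reaction is `O=[C:3]1[CH2:5]/[C:2](=C/Cc2ccccc2)[O:7]1>>O=[C:3]=[O:7].C(Cc1ccccc1)=[C:2]=[CH2:5]`.

The step drawn here, read from left to right, is a loss of carbon dioxide from a 4-alkylidene beta-lactone to an allene.

C5-C3 and O7-C2 break in this step. C5-C2 rises to a double bond, and C3-O7 rises to a double bond.

The forecaster judged that orbital symmetry would work against a synchronous path. It reasoned that O7-C2 would be a vinylic bond stiffened by enol-ether conjugation into the ring oxygen. The benzyl group should offer the allene only weak help because a methylene insulates it. The forecaster expected the ring carbonyl and ring oxygen to help the carbon dioxide fragment form smoothly. For the overall energy, it expected opening of the four-membered ring and formation of carbon dioxide to push the balance toward the products, while the allene and the lost conjugation of the reactant should pull back. The net result should favour the products.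

For the numbers, one convention applies: unless something else is named, an energy here is an electronic energy at ωB97M-V/def2-TZVP on geometries from B3LYP-D3(BJ)/def2-SVP in the gas phase, and a barrier is counted from the reactant at its lowest located minimum. Electronic energy comes first, and here the calculation finds a barrier of 48.7 kcal/mol in electronic energy above the reactant at its lowest located minimum at ωB97M-V/def2-TZVP//B3LYP-D3(BJ)/def2-SVP in the gas phase. The blind forecast of 44.0 kcal/mol for the barrier in electronic energy above the reactant at its lowest located minimum at ωB97M-V/def2-TZVP//B3LYP-D3(BJ)/def2-SVP in the gas phase was 4.7 kcal/mol too low.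

With zero-point energy, the step has a barrier of 45.8 kcal/mol in electronic energy with zero-point energy above the reactant at its lowest located minimum at ωB97M-V/def2-TZVP//B3LYP-D3(BJ)/def2-SVP in the gas phase. The enthalpy of activation is the heat content of the saddle point minus that of the reactant, with zero-point and thermal motion counted in. In enthalpy, the step shows a barrier of 46.1 kcal/mol in enthalpy above the reactant at its lowest located minimum at ωB97M-V/def2-TZVP//B3LYP-D3(BJ)/def2-SVP in the gas phase.

Free energy comes next, and the harmonic treatment gives a barrier of 45.7 kcal/mol in free energy (harmonic, 1 atm) above the reactant at its lowest located minimum at ωB97M-V/def2-TZVP//B3LYP-D3(BJ)/def2-SVP in the gas phase. Treating the low modes after Grimme gives a barrier of 45.6 kcal/mol in free energy (low modes after Grimme, 1 atm) above the reactant at its lowest located minimum at ωB97M-V/def2-TZVP//B3LYP-D3(BJ)/def2-SVP in the gas phase. A change of standard state puts the harmonic treatment at a barrier of 45.7 kcal/mol in free energy (harmonic, 1 M) above the reactant at its lowest located minimum at ωB97M-V/def2-TZVP//B3LYP-D3(BJ)/def2-SVP in the gas phase. The Grimme treatment then stands at a barrier of 45.6 kcal/mol in free energy (low modes after Grimme, 1 M) above the reactant at its lowest located minimum at ωB97M-V/def2-TZVP//B3LYP-D3(BJ)/def2-SVP in the gas phase.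

The step ends with a -0.6 kcal/mol reaction energy in electronic energy between the minima at the two ends of the path at ωB97M-V/def2-TZVP//B3LYP-D3(BJ)/def2-SVP in the gas phase. The step also has a -2.8 kcal/mol reaction energy in electronic energy between the minima at the two ends of the path at B3LYP-D3(BJ)/def2-SVP in the gas phase. The products have a 1.9 kcal/mol reaction energy in electronic energy between the separate, relaxed molecules of the two sides at ωB97M-V/def2-TZVP//B3LYP-D3(BJ)/def2-SVP in the gas phase. The blind forecast of -12.0 kcal/mol for the reaction energy in electronic energy between the separate, relaxed molecules of the two sides at ωB97M-V/def2-TZVP//B3LYP-D3(BJ)/def2-SVP in the gas phase was 13.9 kcal/mol too low.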